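The forecaster in this case could see the two structures, the list of bonds that change, the level of theory and the medium; it could see no number from the calculation. The reaction as drawn is `CO[C@@H:9]1[C:7](=O)[CH:1]=[C:4]1c1ccccc1F>>CO/[CH:9]=[C:4](/c1ccccc1F)[CH:1]=[C:7]=O`. The step drawn here, read from left to right, is an electrocyclic ring opening of a cyclobutenone to a vinylketene. The four-membered ring of the reactant runs through C9, C7, C1 and C4. C7 carries the carbonyl oxygen, C9 carries the methoxy group, C4 carries the fluorophenyl group, and C1 and C4 share the ring double bond. Read off the drawn structures, C7-C9 breaks, C7-C1 rises to a double bond, C4-C9 rises to a double bond and C1-C4 drops to a single bond. In the product C7 is the ketene carbon, joined to C1 and to oxygen by double bonds, and the methoxy group stands on C9 at the end of the new alkene.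

From these structures alone the forecaster argued along three lines. The forecaster reasoned that the lone pair of the methoxy group would mix with the developing orbital on C9 in the breaking bond. That mixing should stabilize the transition state and bring the barrier down noticeably from that of the parent ring. The forecaster expected a further, smaller stabilization from the fluorophenyl group on C4, which should extend the conjugation of the opening system. The forecaster judged that a conjugated product carrying a donor should put the step close to thermoneutral or slightly downhill. The transition state should accordingly lie roughly midway between reactant and product. The forecaster also inferred a length for C7-C9 at the transition state from the stretch it took as normal for such openings. That length was expected to go with a central position.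

The calculation can be followed from the geometry to the energies. It locates a saddle point with a single imaginary frequency of 614i cm-1. The path has a single stage. The optimised structures show a C7-C9 distance of 1.58 Å at the reactant end of the path and a C7-C9 distance of 2.13 Å at the transition state. The forecast of 2.12 Å for C7-C9 is 0.01 Å shorter than the calculated value and counts as a hit.

For the electronic side of the step, charges are IAO charges and bond orders are Wiberg bond orders in the IAO basis, at B3LYP-D3(BJ)/def2-SVP. The charges at the carbonyl carbon pair 0.34 e on C7 at the reactant end of the path with 0.37 e on C7 at the transition state. At the other end of the breaking bond, the calculation has 0.03 e on C9 at the reactant end of the path beside -0.01 e on C9 at the transition state. Turning to how far the bonds have come, the saddle point has C7-C9 with a bond order of 0.39, and C7-C9 has covered 59% of the way to its product bond order. The remaining three bonds stand at C7-C1 with a bond order of 1.37, C4-C9 with a bond order of 1.24 and C1-C4 with a bond order of 1.32. The blind forecast that the transition state would be central holds: the saddle point is central.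

The energies remain, and barriers are counted from the reactant at its lowest located minimum; unless something else is named they are given in electronic energy with zero-point energy, in the gas phase, at ωB97M-V/def2-TZVP//B3LYP-D3(BJ)/def2-SVP. Between the two sides of the step the calculation places a reaction energy of -1.1 kcal/mol in electronic energy with zero-point energy between the separate, relaxed molecules of the two sides at ωB97M-V/def2-TZVP//B3LYP-D3(BJ)/def2-SVP in the gas phase. For the ring opening itself it gives a 37.0 kcal/mol barrier in electronic energy with zero-point energy above the reactant at its lowest located minimum at ωB97M-V/def2-TZVP//B3LYP-D3(BJ)/def2-SVP in the gas phase. The blind forecast of 24.0 kcal/mol for the barrier in electronic energy with zero-point energy above the reactant at its lowest located minimum at ωB97M-V/def2-TZVP//B3LYP-D3(BJ)/def2-SVP in the gas phase lies 13.0 kcal/mol under the calculated value.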